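The case begins with the drawn structures: `C[c:3]1[n:6][n:9][c:1](-c2ccc(C(=O)Nc3ncnc4c3ncn4[C@H]3S[C@H](CO)[C@@H](O)[C@@H]3O)cc2)[n:10][n:5]1.CO[CH:7]=[CH2:4]>>CO[C@H:7]1[C@@:3]2(C)[N:6]=[N:9][C@:1](c3ccc(C(=O)Nc4ncnc5c4ncn5[C@H]4S[C@H](CO)[C@@H](O)[C@@H]4O)cc3)([N:10]=[N:5]2)[CH2:4]1`. The substrate carries a six-membered ring of four nitrogens and two carbons. Those two carbons are C1 and C3. N6 and N9 link them along one side of the ring, and N10 and N5 link them along the other. C3 bears a methyl group, and C1 bears a benzene ring that carries a long amide-linked substituent. The methyl vinyl ether has C7 bearing the methoxy group and C4 as its methylene end. In the product, two bonds have formed, C1-C4 and C3-C7, and C4 and C7 bridge the former ring across C1 and C3. C4-C7 becomes a single bond, and so do N9-C1, C1-N10, C3-N6 and C3-N5. N6-N9 and N10-N5 each rise to a double bond.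

As drawn, the step is a cycloaddition of an alkene to a tetrazine, as far as the bicycle that still holds nitrogen.

The forecaster was shown the drawings, the changing bonds, the method and the questions, but no number. The forecaster reasoned that the oxygen lone pair would push electron density onto C4. It expected C4 to attack first and C1-C4 to be clearly the shorter of the two forming bonds. The forecaster thought that positive charge on C7 would be stabilised by the methoxy oxygen. It reasoned that C7 with its methoxy group would have to approach the methyl-bearing C3, so that bond should stay long. The methylene end C4 should close in on C1 despite the aryl group there. The forecaster reasoned that the barrier would include the cost of distorting the tetrazine ring and the alkene. It expected the donor-acceptor orbital interaction to offset part of that cost. It judged that the methyl and aryl groups would leave this tetrazine less electrophilic than one with strongly withdrawing groups. It guessed one figure for the barrier and one length for each forming bond.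

Both energies and geometries were taken from OrbMol v2, a neural network potential. The potential imitates ωB97M-V with def2-TZVPD. Geometries and energies both include a correction from a small network trained on like steps at the potential's target DFT level. The zero is the complex of both partners, with gas-phase electronic energy.

The step as drawn has a -10.2 kcal/mol reaction energy, from start to end of the path. The computation returns a barrier that comes to 21.9 kcal/mol. The blind guess of 16.0 kcal/mol for the barrier ended up 5.9 kcal/mol too low. The barrier counts from a single arrangement and conformer of the partners, and a lower one may exist.

What does the saddle point look like? The charges and the Wiberg bond orders are those of GFN2-xTB. Around C1 the calculation gives N9-C1 with a bond order of 1.19 at the saddle and C1-N10 with a bond order of 1.17. Around C3 stand C3-N6 with a bond order of 1.24 and C3-N5 with a bond order of 1.24. The two nitrogen pairs show N6-N9 with a bond order of 1.54 and N10-N5 with a bond order of 1.56. On the alkene side the computed structure has C4-C7 with a bond order of 1.43. The two new bonds show C1-C4 with a bond order of 0.41 and C3-C7 with a bond order of 0.26.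

Now their lengths. The closed bicycle has C1-C4 at 1.55 Å at the product end and C3-C7 measuring 1.56 Å in the path's last minimum. The saddle point has C1-C4 at 2.00 Å. The forecast of 2.05 Å for C1-C4 turned out 0.05 Å too long. The other new bond appears as C3-C7 measuring 2.20 Å at the saddle. The guess of 2.45 Å for C3-C7 proved 0.25 Å too long.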